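`C=C/[CH:2]=[N+:6](\C)[CH2-:7].C[Se][CH:3]=[CH2:5]>>C=C[C@@H:2]1[N:6](C)[CH2:7][C@@H:3]([Se]C)[CH2:5]1`

`CC(=O)/[CH:2]=[N+:6](\C)[CH2-:7].C[Se][CH:3]=[CH2:5]>>C[Se][C@H:3]1[CH2:7][N:6](C)[C@H:2](C(C)=O)[CH2:5]1`

Taken from left to right as drawn, the one reaction is a 1,3-dipolar cycloaddition of an azomethine ylide to an alkene and so is the other.

The single change between the two structures is the group on C2: a vinyl group in the vinyl member, an acetyl group in the acetyl member. The left-hand side of each reaction holds two molecules. One is an azomethine ylide in which C2 carries that group and is double-bonded to N6; N6 bears a positive formal charge and a methyl group, and it is joined to C7, a methylene end with a negative formal charge. The other is an alkene, in which C3 bears a methylseleno group and is double-bonded to the unsubstituted end, C5. The right-hand side of each reaction holds one molecule, a saturated five-membered ring running through C2, N6, C7, C3 and C5 and back to C2, with no formal charges. The new bonds are C2-C5 and C7-C3. The double bonds C2-N6 and C5-C3 of the left-hand side are gone: each drops to a single bond. The changed group stands directly on C2 on both sides of both reactions, on an atom whose bonds change; in the ring, C2 is the carbon between N6 and C5.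

For both members the reaction energy is taken between the separate, relaxed molecules of the two sides, right-hand side less left-hand side; the same structures, optimised at B3LYP-D3(BJ)/def2-SVP, are used for both kinds of energy, and the harmonic frequencies come from that level; lower means more negative or less positive, and a lower member is named only where the two differ by more than 1.0 kcal/mol; neither the level nor the medium changes: each number is a reaction energy at B3LYP-D3(BJ)/def2-SVP in the gas phase; the conditions behind a free energy are an ideal gas at 1 atm for each molecule, and 298.15 K; two molecules end as one in both reactions: translation and rotation are given up for vibration, a loss of entropy that the free energy counts and the electronic energy does not. The reaction energies in electronic energy are -60.0 kcal/mol (the vinyl member) and -52.3 kcal/mol (the acetyl member); the difference comes to 7.7 kcal/mol, and the lower value belongs to the vinyl member. The vinyl member's reaction energy in free energy amounts to -42.2 kcal/mol, the acetyl member's to -35.3 kcal/mol: the vinyl member is lower in reaction energy by 6.9 kcal/mol. Run the acetyl member's reaction forwards and the vinyl member's backwards, on paper: the energy of that exchange is the acetyl member's reaction energy less the vinyl member's. From electronic energy to free energy, +17.8 kcal/mol is the shift of the vinyl member's reaction energy and +17.0 kcal/mol that of the acetyl member's; with its sign, the difference is +7.7 kcal/mol before and +6.9 kcal/mol after the change, 0.8 kcal/mol apart. The count for this class covers 381 pairs built from 354 reactions: this change of the kind of energy shifts a reaction energy by 18.6 kcal/mol and the difference within a pair by 0.5 kcal/mol, median sizes; in eight pairs out of ten the difference changes by at most 1.0 kcal/mol; a lower member can be named in electronic energy in 298 pairs: in free energy the same member is lower in 278, the other in none, and the call is too close in 20; this pair was itself counted. On a further pair from this class, take the difference as it stands in electronic energy and use that value in free energy: eight pairs out of ten stay within 1.0 kcal/mol; the ranking is kept in 278 of 298 ranked pairs; single reaction energies are shifted at least twice as much, 18.6 kcal/mol against 0.5 kcal/mol in the median; agreement between the two settings is counted; the accuracy of the harmonic treatment is a separate matter. For this pair the rule is off by 0.8 kcal/mol, a miss within the 1.0 kcal/mol that covers eight pairs in ten; the vinyl member stays the lower member, in electronic energy and in free energy.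

How often such an estimate holds was counted on some computed cases of the class; for further cases it may hold less often.

On the same geometries the more reliable ωB97M-V/def2-TZVP gives electronic reaction energies of -69.4 kcal/mol for the vinyl member and -60.2 kcal/mol for the acetyl member.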